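Both paths start from the same two molecules, and both end in a ring. One partner is the dipole `C[C:2]#[N+:5][S-:8]`. Its reacting part is a chain of three atoms: C2, triple-bonded to N5, which carries a formal positive charge, and then S8, which carries a formal negative charge. A methyl group stands on C2. The other partner is `C[CH:6]=[O:4]`, with C6 double-bonded to O4, and with a methyl group and a hydrogen on C6.

What do the two paths have in common? Neither starting molecule holds a ring, and each product as drawn is a five-membered ring. Two bonds form on each path, and they tie the two ends of the dipole to the two atoms of the carbonyl group. C2-N5, drawn triple in the dipole, is drawn double in either product, and O4-C6 drops to a single bond. C6 carries four different groups in each product.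

Where do the paths part? They part over which end of the dipole meets which atom of the partner. One way is the carbon to dipole sulfur path, drawn as `C[C:2]#[N+:5][S-:8].C[CH:6]=[O:4]>>C[C:2]1=[N:5][S:8][C@H:6](C)[O:4]1`. On it, C2-O4 and S8-C6 form. Read around the ring, the atoms run C2, N5, S8, C6, O4, and C6 ends up bonded to both sulfur and oxygen.

The carbon to dipole carbon path: this way round is one of two ways in which these two partners could add; calculation alone does not settle which way such partners take in an experiment.

This path is drawn as `C[C:2]#[N+:5][S-:8].C[CH:6]=[O:4]>>C[C:2]1=[N:5][S:8][O:4][C@H:6]1C`. On it, C2-C6 and S8-O4 form. Read around this ring, the atoms run C2, N5, S8, O4, C6, with sulfur and oxygen bonded to each other and the two carbons C2 and C6 joined directly.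

That leaves three open questions. How far have the new bonds come at each transition state? How high is each barrier? And where do the two paths stand against each other?

Take the geometry of the ring with sulfur on C6. By bond order is meant the Wiberg bond order in the IAO basis, at B3LYP-D3(BJ)/def2-SVP. The optimised structure on the way to `C[C:2]1=[N:5][S:8][C@H:6](C)[O:4]1` has C2-O4 at 1.97 Å and S8-C6 at 2.54 Å at the transition state of the carbon to dipole sulfur path. How far have these two bonds travelled? C2-O4 has covered 29% of the way to its product bond order, and S8-C6 has covered 40% of the way to its product bond order.

What do the same two measures show for the ring with sulfur on oxygen? The optimised structure on the way to `C[C:2]1=[N:5][S:8][O:4][C@H:6]1C` has C2-C6 at 1.97 Å and S8-O4 at 2.46 Å at the transition state of the carbon to dipole carbon path. Here, C2-C6 has covered 45% of the way to its product bond order, and S8-O4 has covered 33% of the way to its product bond order.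

With both geometries in hand, the energies can come in. Barriers are counted from the separated molecules; unless something else is named they are given in electronic energy, in the gas phase, at ωB97M-V/def2-TZVP//B3LYP-D3(BJ)/def2-SVP. Setting the two paths side by side, from the carbon to dipole carbon path to the carbon to dipole sulfur path the barrier in electronic energy above the separated molecules at ωB97M-V/def2-TZVP//B3LYP-D3(BJ)/def2-SVP in the gas phase goes down by 16.0 kcal/mol, from 19.7 kcal/mol to 3.7 kcal/mol. As for the fork, the carbon to dipole sulfur path is favoured over the carbon to dipole carbon path, of the paths computed.

Where along the way do the two structures stand? The transition state is early in both paths.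

What separates the two rings once they have closed? The two products differ in their bonds: one holds a carbon-oxygen and a carbon-sulfur bond where the other holds a carbon-carbon and a sulfur-oxygen bond. The calculation sets them side by side: the reaction energy in electronic energy between the separate, relaxed molecules of the two sides at ωB97M-V/def2-TZVP//B3LYP-D3(BJ)/def2-SVP in the gas phase on the carbon to dipole carbon path, -24.9 kcal/mol, is higher than that on the carbon to dipole sulfur path, -40.9 kcal/mol.

What barriers does the method behind the geometries give for the same two structures? In the calculation, the barrier in electronic energy above the separated molecules at B3LYP-D3(BJ)/def2-SVP in the gas phase on the carbon to dipole carbon path, 15.0 kcal/mol, is higher than that on the carbon to dipole sulfur path, 1.6 kcal/mol.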